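The bonds to be made and broken in this step carry their labels in the reaction `C[C:3](C)=[CH2:5].[H]/N=C(\N)[CH:8]=O>>[H]/N=C(\N)[C:8](=O)[CH2:5][CH:3](C)C`. C3-H8 and C5-C8 form, C8-H8 breaks, and C3-C5 drops to a single bond. Read from the structures, H8 leaves C8 of the carbonyl partner and ends on C3, the carbon that bears the two methyl groups, while the methylene end C5 becomes bonded to C8. C8 keeps its oxygen, and the neighbouring carbon with its two nitrogens is drawn the same on both sides. At the saddle point the reacting atoms C3, C5, C8 and H8 form a ring of four atoms. That saddle point and the minima on both sides were optimised at B3LYP-D3(BJ)/def2-SVP, and every other level here is a single point on those structures.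

Two questions are open. How high is the barrier at the level of the geometry, and what number does each other level give on the same structures? For the energies, what follows is electronic energy at B3LYP-D3(BJ)/def2-SVP in the gas phase wherever nothing else is named, with each barrier counted from the separated molecules. The calculation assigns this step a 36.7 kcal/mol barrier in electronic energy above the separated molecules at B3LYP-D3(BJ)/def2-SVP in the gas phase. The second level, with the same basis set, gives a 43.4 kcal/mol barrier in electronic energy above the separated molecules at B3LYP/def2-SVP//B3LYP-D3(BJ)/def2-SVP in the gas phase. The third level, on those same structures, gives a 39.4 kcal/mol barrier in electronic energy above the separated molecules at ωB97M-V/def2-TZVP//B3LYP-D3(BJ)/def2-SVP in the gas phase.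

How far does each number stand from that of the geometry's own level? Set against B3LYP-D3(BJ)/def2-SVP, B3LYP/def2-SVP//B3LYP-D3(BJ)/def2-SVP raises the barrier, counted from the separated molecules, by 6.7 kcal/mol, both in electronic energy in the gas phase. For the third level, set against B3LYP-D3(BJ)/def2-SVP, ωB97M-V/def2-TZVP//B3LYP-D3(BJ)/def2-SVP raises the barrier, counted from the separated molecules, by 2.7 kcal/mol, both in electronic energy in the gas phase.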